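A: Look first at what stays the same on both sides: the imide ring with its phenyl group, the cyclopentane ring attached to it, and every ligand on ruthenium except one hydride. Here is the step: `O=C1C[C@H]([C@@H]2CCC[C:5]2=[O:1])C(=O)N1c1ccccc1.[RuH2:3]<-1<-2(<-[P](CC[NH:4]1CC[P]2(C(C)C)C(C)C)(C(C)C)C(C)C)<-[C-]#[O+]>>O=C1C[C@H]([C@@H]2CCC[C@@H:5]2[O-:1])C(=O)N1c1ccccc1.[RuH+:3]<-1<-2(<-[C-]#[O+])<-[P](C(C)C)(CC[NH:4]1CC[P]2(C(C)C)C(C)C)C(C)C`

B: The change sits at the ketone of that cyclopentane ring, where O1 is a carbonyl oxygen on C5 in the reactant form and an alkoxide oxygen in the product form. What happens here is a hydride transfer from ruthenium to a carbonyl carbon, which gives an ion pair.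

A: And the partner that supplies the hydride?

B: In the starting complex Ru3 bears carbon monoxide and an amine pincer with two diisopropylphosphino arms. At the start the two drawn molecules form a single complex.

A: Which atoms take part?

B: As drawn, C5-H3 forms while Ru3-H3 breaks. It is not drawn, but at the end H3 is still held by Ru3 as well.

A: Good, now the figures.

B: OrbMol v2 (a neural network potential) yielded energies and geometries.

A: Let us take the forecast first.

B: The forecaster was given the structures, the type of step, the method and a remark on the start, but no number. The forecaster reasoned that the hydrides, set opposite each other on the metal, each pushed on the bond across from it and made H3 easy to release. It expected H4 to stabilise the growing negative charge on O1 through a hydrogen bond and to lower the saddle point considerably, without moving itself. It judged C5 somewhat hindered by the neighbouring ring, counted a little cost from the isopropyl groups, and settled on a modest barrier. It reasoned that charge separation in the gas phase was costly, but that contact between cation and alkoxide, together with the trade of a weak metal-hydride bond and a carbonyl pi bond for a carbon-hydrogen bond, roughly offset that cost and left the end slightly above the start. With a nearly thermoneutral step and a labile hydride, it expected a saddle point central to slightly early, with C5-H3 long and Ru3-H3 only moderately stretched.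

A: Now the calculation, and the moving hydrogen.

B: At the transition state C5-H3 measures 1.59 Å, and Ru3-H3 is 1.79 Å at the saddle point. At the transition state the angle Ru3-H3-C5 comes to 144°.

A: And the verdicts on those lengths?

B: On C5-H3 at the saddle the forecaster offered 1.58 Å, which is 0.01 Å too short. The guess for Ru3-H3 at the saddle, 1.88 Å, lay 0.09 Å too long.

A: What holds O1 there?

B: O1···H4 is 1.80 Å at the saddle, and the angle N4-H4-O1 measures 161° at the transition state. N4-H4 is 1.03 Å in the transition state.

A: And the carbonyl and the pincer nitrogen?

B: O1-C5 stands at 1.25 Å at the saddle. Ru3-N4 is 2.18 Å at the saddle. H4 stays on N4, and at the end it holds O1 in an ion pair, and its own move was not followed. No bond lengths are given for the start and the end, as too few were checked.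

A: On to the energies.

B: OrbMol v2 imitates ωB97M-V/def2-TZVPD; a small network trained at this level on like steps corrected its electronic energies.

A: Where do we start counting?

B: Energies are gas-phase electronic energy, measured from the starting minimum.

A: The step then carries a 13.0 kcal/mol barrier.

B: Just one starting arrangement and conformer of the partners was followed.

A: The second minimum sits 9.6 kcal/mol above the first. That leaves a return barrier of 3.4 kcal/mol.

B: On the barrier the forecaster offered 9.0 kcal/mol, which is 4.0 kcal/mol too low. The guess for end minus start, 2.0 kcal/mol, turned out 7.6 kcal/mol too low.

A: Any caveats to add?

B: The electronic energies contain no zero-point energy, while a hydrogen moves in this step. The other steps of the cycle were not computed.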